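Student: How does this step run from one end of its path to the other: `C[C:2]#[N+:1][N-:6]/[C:8](C)=[N:3]/c1ccccn1>>C[c:2]1[n:1][n:6][c:8](C)[n:3]1-c1ccccn1`?

Tutor: Start with the bonds that have to be made and broken. One bond has to be made, C2-N3, and none has to be broken. To see what that means, read the labelled reactant from left to right. A methyl group sits on C2, and C2 is triply bonded to N1. N1 carries the formal plus charge, and N6 beside it carries the formal minus charge. N6 is joined to C8, which holds another methyl group and a double bond to N3. N3 bears the pyridine ring, through a ring carbon next to the pyridine nitrogen. The atoms C2, N1, N6, C8 and N3 therefore make an open chain, with C2 and N3 at its ends.

Now read the other side. In the drawn product the new ring has five atoms, three nitrogens and two carbons, and it carries no formal charges. N1 and N6 stay bonded to each other and stand between C2 and C8. C8-N3 drops to a single bond, and N6-C8 rises to a double bond. C2-N1 is drawn triple in the reactant and drops to a double bond, which belongs to the new ring in the product. The pyridine ring appears unchanged on both sides, and the methyl groups stay on C2 and C8.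

The step drawn here, read from left to right, is a ring closure of an N-imidoyl nitrile imine to a 4H-1,2,4-triazole. Along the path the bonds change in one stage.

The drawing leaves the energies open, and the position of the transition state with them, so the numbers need their setting. The setting, unless another is named: electronic energy, B3LYP-D3(BJ)/def2-SVP, the gas phase; a barrier is measured from the minimum at the reactant end of the path. The bond orders are of Wiberg's kind, in the IAO basis.

Now watch the two ends of the chain, C2 and N3. 1% into the stretch of the path in which the bonds change, the electronic energy at B3LYP-D3(BJ)/def2-SVP in the gas phase stands at 4.9 kcal/mol above the minimum at the reactant end of the path; C2-N3 is 2.61 Å long (bond order 0.11).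

Where does the transition state lie? In the calculation, the transition state comes at 13% of the stretch of the path in which the bonds change.

How far has the bond change come there? Judged by how far the bond change has come at the transition state, 11% (under 40% early, over 60% late), the transition state is early; the per cent of the stretch says where it lies on the way, which is another measure.

How high does the path stand at that saddle point? The calculation gives a barrier of 5.2 kcal/mol at B3LYP-D3(BJ)/def2-SVP in the gas phase, in electronic energy, above the minimum at the reactant end of the path. Beside it stands a barrier of 4.2 kcal/mol at ωB97M-V/def2-TZVP//B3LYP-D3(BJ)/def2-SVP in the gas phase, in electronic energy, above the minimum at the reactant end of the path.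

At what point of the stretch has the new bond covered the midway mark of its change? C2-N3 reaches half of its change at 55% of the stretch of the path in which the bonds change.

The atoms to watch are still C2 and N3. 100% into the stretch of the path in which the bonds change, the electronic energy at B3LYP-D3(BJ)/def2-SVP in the gas phase stands at 34.1 kcal/mol below the minimum at the reactant end of the path; C2-N3 is 1.48 Å long (bond order 1.09). From the point at 100% of that stretch the energy has 15.2 kcal/mol yet to fall to the minimum at the product end of the path. The calculation assigns the step a reaction energy of -49.3 kcal/mol at B3LYP-D3(BJ)/def2-SVP in the gas phase, in electronic energy, between the minima at the two ends of the path. On the same geometries the more reliable ωB97M-V/def2-TZVP gives this step a reaction energy of -56.8 kcal/mol.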